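`COC(=O)[C:3](C)=[N+:7]=[N-:5].c1coc([C:6]#[CH:8])n1`

Look at the two partners as drawn and tell me what sits on the reacting atoms. C3, the diazo carbon, carries a methyl group and an ester group, and N7 and N5 run off it as the diazo unit. On the other partner, C6 carries an oxazole ring, while C8, at the end of the triple bond, carries a hydrogen. You put the two together like this: `COC(=O)[C:3](C)=[N+:7]=[N-:5].c1coc([C:6]#[CH:8])n1>>COC(=O)[C@@:3]1(C)[N:7]=[N:5][CH:8]=[C:6]1c1ncco1`. As drawn, from left to right, this step is a 1,3-dipolar cycloaddition of a diazo compound to an alkyne. Which bonds are new? Two of them: C3-C6 and N5-C8 form. C3-N7, drawn double, stands single in the product, and C6-C8, drawn triple, stands double.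

At the saddle point the reacting atoms form a ring of five atoms, and the ester carbonyl group is s-trans to the C3-N7 double bond. That saddle point and the minima on both sides were optimised at B3LYP-D3(BJ)/def2-SVP, and every other level you meet here is a single point on those structures. So what is open? How high is the barrier, and what number does each level give for these same structures? What follows is electronic energy at B3LYP-D3(BJ)/def2-SVP in the gas phase, with each barrier counted from the separated molecules, wherever nothing else is named.

Start at the geometry's own level, where the calculation finds a barrier that comes to 10.5 kcal/mol above the separated molecules, in electronic energy at B3LYP-D3(BJ)/def2-SVP in the gas phase. Leave out the dispersion term and you have a barrier that comes to 20.3 kcal/mol above the separated molecules, in electronic energy at B3LYP/def2-SVP//B3LYP-D3(BJ)/def2-SVP in the gas phase. Now take the three levels with the other basis set. Next in line stands a barrier that comes to 17.5 kcal/mol above the separated molecules, in electronic energy at M06-2X/def2-TZVP//B3LYP-D3(BJ)/def2-SVP in the gas phase. After it comes a barrier that comes to 14.9 kcal/mol above the separated molecules, in electronic energy at ωB97M-V/def2-TZVP//B3LYP-D3(BJ)/def2-SVP in the gas phase. And the third? Here you find a barrier that comes to 18.2 kcal/mol above the separated molecules, in electronic energy at ωB97X-D/def2-TZVP//B3LYP-D3(BJ)/def2-SVP in the gas phase.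

Now the reaction energies, in the same order. The geometry's own level has a reaction energy of -52.6 kcal/mol between the separate, relaxed molecules of the two sides, in electronic energy at B3LYP-D3(BJ)/def2-SVP in the gas phase. With the dispersion term left out, you have a reaction energy of -44.1 kcal/mol between the separate, relaxed molecules of the two sides, in electronic energy at B3LYP/def2-SVP//B3LYP-D3(BJ)/def2-SVP in the gas phase. Then comes a reaction energy of -49.3 kcal/mol between the separate, relaxed molecules of the two sides, in electronic energy at M06-2X/def2-TZVP//B3LYP-D3(BJ)/def2-SVP in the gas phase. The next entry is a reaction energy of -54.8 kcal/mol between the separate, relaxed molecules of the two sides, in electronic energy at ωB97M-V/def2-TZVP//B3LYP-D3(BJ)/def2-SVP in the gas phase. The third of that group has a reaction energy of -52.3 kcal/mol between the separate, relaxed molecules of the two sides, in electronic energy at ωB97X-D/def2-TZVP//B3LYP-D3(BJ)/def2-SVP in the gas phase.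

What separates each level from the geometry's own? Back to the barrier, and take the dispersion term on its own. At B3LYP-D3(BJ)/def2-SVP, in electronic energy, the D3(BJ) dispersion term lowers the barrier, counted from the separated molecules, by 9.8 kcal/mol. What about the other basis set? In electronic energy in the gas phase, the change from B3LYP-D3(BJ)/def2-SVP to M06-2X/def2-TZVP//B3LYP-D3(BJ)/def2-SVP raises the barrier, counted from the separated molecules, by 7.0 kcal/mol. In electronic energy in the gas phase, the change from B3LYP-D3(BJ)/def2-SVP to ωB97M-V/def2-TZVP//B3LYP-D3(BJ)/def2-SVP raises the barrier, counted from the separated molecules, by 4.4 kcal/mol. And the third level of that group? In electronic energy in the gas phase, the change from B3LYP-D3(BJ)/def2-SVP to ωB97X-D/def2-TZVP//B3LYP-D3(BJ)/def2-SVP raises the barrier, counted from the separated molecules, by 7.7 kcal/mol.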